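Which bonds change in this reaction, how is its barrier corrected, and what margin belongs on a further reaction of its class?

In `CC[C:6]#[C:8][CH2:2][O:9][S:5]CC(C)(C)C>>CC[C:6](=[C:8]=[CH2:2])[S@@:5](CC(C)(C)C)=[O:9]`, an ethyl group sits on C6, one end of the carbon-carbon triple bond C6-C8, and a methylene carbon, C2, sits on the other end, C8. C2 is bound to O9, and O9 is bound to S5, which carries a 2,2-dimethylpropyl group through that group's own methylene carbon. The step drawn here, read from left to right, is a [2,3]-sigmatropic rearrangement of a propargylic sulfenate to an allenyl sulfoxide.

The reactant `CC[C:6]#[C:8][CH2:2][O:9][S:5]CC(C)(C)C` is an open chain, and its reacting atoms run in the sequence C6, C8, C2, O9, S5. C6 and C8 carry no hydrogen, and C2 carries two. O9 has two single bonds, one to C2 and one to S5. S5 has two single bonds, one to O9 and one to the carbon of its alkyl group. Neither side of the reaction shows a formal charge.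

The two ends of the reacting chain become bonded: C6-S5 forms. C2-O9 breaks, and O9 stays on S5 alone. At the saddle point the reacting atoms form a ring of five atoms.

In the product `[CH2:2]=[C:8]=[C:6](CC)[S@:5](=[O:9])CC(C)(C)C`, C8-C2 has risen to a double bond and C6-C8, a triple bond on the left, is drawn as a double bond. C8 now stands between two double bonds, and C2 is a terminal methylene end. C6 bears the ethyl group and S5. O9-S5 has risen to a double bond, and S5, which keeps its alkyl group, is drawn with a defined configuration.

In this class one molecule passes through the saddle point; level, geometries and harmonic frequencies: B3LYP-D3(BJ)/def2-SVP, gas phase; both barriers count from the reactant at its lowest located minimum. Zero-point energy is what a molecule's vibrations keep at absolute zero; a barrier takes in its change from starting point to saddle point. This reaction's barrier: 22.9 kcal/mol in electronic energy, 21.1 kcal/mol with zero-point energy; the correction is -1.8 kcal/mol. 66 reactions counted for the class: a median correction of -1.5 kcal/mol, four in five between -1.8 kcal/mol and -1.3 kcal/mol. Among these reactions a correction of -1.5 kcal/mol brought the electronic barrier to the one with zero-point energy, within a margin of 0.3 kcal/mol, in at least four cases in five. For this reaction the median correction gives 21.4 kcal/mol, the computed barrier 21.1 kcal/mol: a gap of 0.3 kcal/mol, inside the margin.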